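`[Pd+:4]<-1([CH2:1][CH2:3]c2c(c(ccc2)/C=N\NC(c2c(occ2)C)=O)O)<-[n:6]2ccccc2-c2cccc[n:5]21`

The organic partner is a chain bound to Pd4 through C1, and its next carbon, C3, carries H3 and a phenol ring whose hydroxyl sits between that chain and a hydrazone arm ending in a methylfuran ring. You asked what it costs Pd4 to take H3 from C3, and here is the step: `[Pd+:4]<-1([CH2:1][CH2:3]c2c(c(ccc2)/C=N\NC(c2c(occ2)C)=O)O)<-[n:6]2ccccc2-c2cccc[n:5]21>>[PdH+:4]<-1<-2(<-[CH:3](=[CH2:1]1)c1cccc(c1O)/C=N\NC(c1c(C)occ1)=O)<-[n:6]1ccccc1-c1cccc[n:5]21`. As drawn, the step is a beta-hydride elimination at cationic palladium. In the starting complex Pd4 holds bipyridine, and the system carries a single positive charge overall, and no counterion was included. Energies and structures stem from a neural network potential, OrbMol v2. The drawing omits it, but at the start H3 and C3 are already held by Pd4, an agostic contact. By the drawing, Pd4-H3 forms, and C3-H3 breaks; C3 joins Pd4 as part of the bound alkene. At the start C1 stands across Pd4 from N5, at the end the former H3 from N6; rearranged forms were not examined.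

A forecaster saw the kind of step, the drawing and a short note on the start, and no number. It reasoned that C3-H3 already leaned into the open site on Pd4, so the step needed no rotation and no ligand loss, and the metal only had to slide from holding the bond to holding the hydride. An electron-poor cationic palladium with its neutral nitrogen donors looked strongly electrophilic, which pointed to a small barrier. It judged the rigid bipyridine a tolerant partner opposite the growing hydride, with Pd4-N6 stretching a little as the hydride came in. C3 was benzylic, which weakened the breaking bond and let the emerging alkene gain conjugation with the aryl ring, and that argued for a somewhat earlier saddle point along the carbon-hydrogen coordinate, though the aryl group might add a little cost as it twisted while C3 flattened. The hydroxyl and the distant hydrazone arm it set aside as mild influences. At the saddle point it pictured the palladium-hydrogen contact already near a true hydride bond and the carbon-hydrogen bond well stretched, with the hydrogen mostly handed over to the metal.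

Now for the calculation. OrbMol v2 imitates ωB97M-V/def2-TZVPD, and a small network trained at that level on like steps corrected its electronic energies. The electronic energies contain no zero-point energy, while a hydrogen moves in this step. The zero is the first minimum, with gas-phase electronic energy, where nothing else is named. The answer to your question is a 5.0 kcal/mol barrier in electronic energy. The path was followed from a single starting conformer. The guess of 5.0 kcal/mol for the barrier in electronic energy met the computed value. The step also carries a barrier that comes to 5.0 kcal/mol in free energy (298 K, one atmosphere, low modes after Grimme). The correction enters the electronic energy only, and the thermal terms are the potential's own. The end minus the start comes to -0.6 kcal/mol in electronic energy, and the two count as level, and the free energy of the step at 298 K comes to 0.1 kcal/mol.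

Now look at the atoms around H3. Pd4-H3 is 1.53 Å at the saddle and 1.51 Å after the step. The forecast of 1.59 Å for Pd4-H3 at the saddle was 0.06 Å too long. Before the step C3-H3 is 1.21 Å, at the saddle point 1.74 Å. The guess for C3-H3 at the transition state, 1.50 Å, turned out 0.24 Å too short. Pd4-C3 is 2.25 Å before the step and 2.24 Å at the saddle. C1-C3 reads 1.40 Å at the saddle, against 1.48 Å before the step and 1.37 Å after the step. Before the step Pd4-C1 is 1.99 Å, at the saddle point 2.10 Å, after the step 2.20 Å. Before the step Pd4-N6 is 2.07 Å, at the saddle point 2.16 Å, after the step 2.19 Å. Pd4-N5 is 2.13 Å before the step, 2.10 Å in the transition structure and 2.07 Å after the step.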